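In `CCC[C:1]1=[C:9](Cl)[CH2:2][N:7]=[N:5][CH2:4]1>>CCC[C:1]([C:9](Cl)=[CH2:2])=[CH2:4].[N:7]#[N:5]`, the ring carbon C1 bears a propyl chain and its doubly bonded neighbour C9 bears a chlorine atom, while the methylene carbons C4 and C2 stand next to C1 and C9 respectively and carry only hydrogens beyond their ring bonds. The step drawn here, read from left to right, is a retro-Diels-Alder loss of dinitrogen from a 3,6-dihydropyridazine to a diene. The reactant `CCC[C:1]1=[C:9](Cl)[CH2:2][N:7]=[N:5][CH2:4]1` is a six-membered ring of four carbons and two adjacent nitrogens. N5 and N7 are joined by a double bond, N7 is bonded to C2, and N5 is bonded to C4. The product side holds two molecules. One is the open-chain diene `[CH2:2]=[C:9](Cl)[C:1](=[CH2:4])CCC`, whose carbon backbone runs C2, C9, C1, C4, with C2 and C4 as its two methylene ends. The other is dinitrogen, `[N:7]#[N:5]`, made of N5 and N7. C2-N7 breaks and C4-N5 breaks. C2-C9 rises to a double bond, and C1-C4 rises to a double bond. N5-N7 rises to a triple bond. C9-C1 drops to a single bond.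

A reaction energy is the difference between the separate, relaxed molecules of the two sides; the two levels differ in how the energy is computed, not in the structures: the geometries are those of B3LYP-D3(BJ)/def2-SVP; the comparison is of electronic energies in the gas phase. This step's reaction energy is -28.8 kcal/mol at B3LYP-D3(BJ)/def2-SVP and -35.0 kcal/mol at B3LYP-D3(BJ)/def2-TZVP; the shift is -6.2 kcal/mol. For this class (345 counted steps), the shift has its median at -6.1 kcal/mol; -6.6 kcal/mol to -5.5 kcal/mol holds eight of ten; among those counted, this step lies inside that span. For a further step in this class, the estimate of the reaction energy at B3LYP-D3(BJ)/def2-TZVP is the value at B3LYP-D3(BJ)/def2-SVP less 6.1 kcal/mol, allowing 0.6 kcal/mol, that span's farthest reach from its median; the margin is on the shift between the two levels alone, not on how accurate either level is. Worked on this step, -28.8 kcal/mol less 6.1 kcal/mol makes -34.9 kcal/mol; at B3LYP-D3(BJ)/def2-TZVP the calculation gives -35.0 kcal/mol, a gap of 0.1 kcal/mol, inside the margin.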